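The bonds to be made and broken carry their atom labels in the step as drawn: `CC(=O)N(C)c1cc[c:1]([N:9]=[N+:6]=[N-:4])[n:8]c1>>CC(=O)N(C)c1cc[c:1]2[n:9][n:6][n:4][n:8]2c1`. The step drawn here, read from left to right, is an azide-tetrazole ring closure.

N8-N4 is the one bond that forms, and no bond breaks outright. C1-N9 gains double-bond character. N6 and N4 stay bonded to each other, as do N9 and N6, and the three nitrogens of the azide group remain a connected chain. One molecule goes in and one comes out, made of the same atoms.

Start with the reactant, `CC(=O)N(C)c1cc[c:1]([N:9]=[N+:6]=[N-:4])[n:8]c1`. It is a pyridine ring with an azide group on C1. N8 is the ring nitrogen directly beside C1. The chain runs from C1 to N9, then to N6, then to N4 at its free end. As drawn, N9 is double-bonded to N6, and N6 is double-bonded to N4. N6 bears the formal positive charge and N4 the formal negative charge, while N9 and N8 bear none.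

Now look at what stands around the reacting atoms. C1 has the azide group as its one substituent. N8 bears no substituent at all. The ring neighbour of C1 on the far side from N8 is a carbon with a hydrogen on it, and the other ring neighbour of N8 is likewise a carbon with a hydrogen on it. The one other group on the pyridine stands on the ring carbon directly across from C1, two ring bonds away from N8. It is an amide nitrogen that carries a methyl group and an acetyl group. That group sits on no reacting atom and on no direct neighbour of one, and the drawn step leaves it untouched.

The product is `CC(=O)N(C)c1cc[c:1]2[n:9][n:6][n:4][n:8]2c1`. Joining N4 to N8 ties the free end of the chain back to the pyridine nitrogen. C1, N9, N6, N4 and N8 now make up a five-membered ring of one carbon and four nitrogens. This ring is fused to the six-membered ring, and C1 and N8 are the two atoms the rings share. The drawn product carries no formal charges.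

At B3LYP-D3(BJ)/def2-SVP in the gas phase: electronic energies, counted from the minimum at the reactant end of the path; a bond's progress is the share made of its change in Wiberg bond order between the path's two ends. The step has a barrier of 21.0 kcal/mol and a reaction energy of +1.9 kcal/mol. At the saddle point N8-N4 measures 1.97 Å (bond order 0.46). At the saddle point the forming bond has come 37% of its way; its class, 382 steps computed alike, has a median of 36%, with eight of ten from 23% to 39%: this step lies inside that span. Halved at the median of their reaction energies, +0.9 kcal/mol, these steps show a median of 25% at the saddle points of the half with the lower reaction energies and of 38% in the other half: in this class the bonds have come less far at the saddle points of the steps with the lower reaction energies; this step is of the half with the higher reaction energies. Three classes, computed alike and ordered by their median reaction energies, each with that median and, behind it, the median of how far the bonds have come at its saddle points: 45 steps of the kind an addition of a singlet carbene to an alkyne (a cyclopropene forms): -66.8 kcal/mol, 26%; 174 steps of the kind a 6 pi electrocyclic ring closure: -22.7 kcal/mol, 40%; this step's own class, 382 steps: +0.9 kcal/mol, 36%. A next step of this step's class has 13 points to allow for around the class's median: eight of ten or more of its steps keep within that; less far the lower that next step's reaction energy. On the same geometries the more reliable ωB97M-V/def2-TZVP gives this step a reaction energy of -4.1 kcal/mol. In electronic energy the step is therefore downhill, not uphill. At ωB97M-V/def2-TZVP the median reaction energy for this step's class would be about -5 kcal/mol in place of +0.9 kcal/mol, so over half of the steps counted for it are downhill, not uphill.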